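`[CH2:9]=[N+:1]=[N-:3].COC[C:5]#[CH:7]>>COC[C:5]1=[CH:7][N:3]=[N:1][CH2:9]1`

`[CH2:9]=[N+:1]=[N-:3].c1ccc([C:5]#[CH:7])nc1>>c1ccc([C:5]2=[CH:7][N:3]=[N:1][CH2:9]2)nc1`

Read from left to right, both reactions drawn here are of one class: each is a 1,3-dipolar cycloaddition of a diazo compound to an alkyne.

In both reactions the diazo compound is diazomethane. Its chain runs from the methylene carbon C9 through the central nitrogen N1, which bears the formal positive charge, to the terminal nitrogen N3, which bears the formal negative charge. The partner in each case is a terminal alkyne, in which C7 carries a hydrogen and C5 carries the substituent. Two bonds form, C9-C5 and N3-C7, and they close a ring of five atoms: C5, C7, N3, N1 and C9. No bond breaks as drawn. C9-N1 drops to a single bond, and the C5-C7 triple bond becomes a double bond. The one group that differs stands directly on C5, an atom that gains a bond. In the methoxymethyl member this group is a methylene carbon joined to C5 and carrying a methoxy oxygen. In the 2-pyridyl member it is a six-membered pyridine ring, joined to C5 through the ring carbon next to the ring nitrogen. Each product is a five-membered ring with N1 and N3 adjacent and doubly bonded, a saturated methylene at C9, and the varied group still on C5.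

The geometries come from B3LYP-D3(BJ)/def2-SVP for both levels; every barrier below is an electronic energy in the gas phase; at 1.0 kcal/mol or less a gap counts as too close to call; a barrier means, for both members, the height above the separated molecules. The barriers at B3LYP-D3(BJ)/def2-SVP are 12.7 kcal/mol for the methoxymethyl member and 9.1 kcal/mol for the 2-pyridyl member: the 2-pyridyl member has the lower barrier, by 3.6 kcal/mol. The methoxymethyl member comes to a barrier of 16.0 kcal/mol at ωB97M-V/def2-TZVP, the 2-pyridyl member to one of 12.9 kcal/mol; the gap is 3.1 kcal/mol, and the lower barrier is the 2-pyridyl member's. With the change of level the methoxymethyl member's barrier moves by +3.3 kcal/mol and the 2-pyridyl member's by +3.8 kcal/mol; with its sign, as the 2-pyridyl member's barrier less the methoxymethyl member's, the gap reads -3.6 kcal/mol and then -3.1 kcal/mol: a move of 0.5 kcal/mol. Over 560 counted pairs, made of 484 reactions of this class, the median size of a barrier's move is 3.5 kcal/mol, that of a gap's move 0.4 kcal/mol; 1.0 kcal/mol or less is the move of eight gaps in ten; where the gap is called at B3LYP-D3(BJ)/def2-SVP, in 403 pairs, the order holds at ωB97M-V/def2-TZVP in 370, turns in 6 and is too close to call in 27; this pair is among those counted. Where a further pair of the class comes in, the gap at B3LYP-D3(BJ)/def2-SVP stands for the gap at ωB97M-V/def2-TZVP, give or take 1.0 kcal/mol in eight cases of ten; against a gap's 0.4 kcal/mol, a barrier's own median move is 3.5 kcal/mol: twice as much or more; these numbers leave aside how near either level comes to the truth. Worked on this pair: a move of 0.5 kcal/mol, within the allowance of 1.0 kcal/mol; the 2-pyridyl member has the lower barrier at B3LYP-D3(BJ)/def2-SVP and at ωB97M-V/def2-TZVP alike: the order holds.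

How often such an estimate holds was counted on some computed cases of the class; for further cases it may hold less often.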